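`C1CO[B:8]([CH2:7][C:9]#[CH:3])O1.C1CC1[CH:2]=[O:4]`

The boron atom B8 of `[CH:3]#[C:9][CH2:7][B:8]1OCCO1` stands in a five-membered ring with two oxygen atoms and two methylene carbons, and its remaining substituent is the methylene carbon C7. C7 carries the alkyne carbon C9, and the triple bond ends at C3, which bears one hydrogen. The partner `[O:4]=[CH:2]C1CC1` is cyclopropanecarbaldehyde: its carbonyl carbon C2 bears one hydrogen and the cyclopropyl ring, and its carbonyl oxygen is O4. The step as drawn is `C1CO[B:8]([CH2:7][C:9]#[CH:3])O1.C1CC1[CH:2]=[O:4]>>C1CO[B:8]([O:4][C@H:2](C2CC2)[CH:3]=[C:9]=[CH2:7])O1`. As drawn, from left to right, this step is a propargylboration of an aldehyde, in which the far end of the triple bond takes the carbonyl carbon over a ring of six. The two reactants become one product molecule, an allene that is also a boron ester. Two new bonds stand on the product side, C3-C2 and B8-O4, and C7-B8 is gone. O4-C2 drops to a single bond, C3-C9 drops to a double bond, and C9-C7 rises to a double bond. In the product, C7 is a terminal methylene end and C9 is the central allene carbon. C3 bears one hydrogen and links the allene to C2. C2 is a stereocentre drawn with one configuration, bearing O4, C3, one hydrogen and the cyclopropyl ring. O4 links C2 to B8.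
By reaction energy is meant the difference between the separate, relaxed molecules of the two sides; all energies are electronic energies in the gas phase; the geometries come from B3LYP-D3(BJ)/def2-SVP and stay the same at both levels. From B3LYP/def2-SVP to B3LYP-D3(BJ)/def2-SVP this step's reaction energy goes from -38.0 kcal/mol to -42.9 kcal/mol; the shift is -4.9 kcal/mol. For this class (34 counted steps), the same change of level shifts the reaction energy by -5.1 kcal/mol in the median, by -6.5 kcal/mol to -4.4 kcal/mol in eight of ten; among those counted, this step lies inside that span. For a further step of this class, take 5.1 kcal/mol off the value at B3LYP/def2-SVP, and the result estimates that step's reaction energy at B3LYP-D3(BJ)/def2-SVP, with a margin of 1.4 kcal/mol, as far as that span reaches from the median; that margin is on the change of level alone. Worked on this step, -38.0 kcal/mol less 5.1 kcal/mol makes -43.1 kcal/mol, against -42.9 kcal/mol at B3LYP-D3(BJ)/def2-SVP; the two values lie 0.2 kcal/mol apart, inside the margin.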